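On seeing `c1(CN2CCN(CC2)C)ccccc1C(/C=C/c1ccc(/[CH:9]=[CH:2]/C(=O)NO)nc1)=O.[CH:8]1=[CH:5][CH:3]=[CH:6]C1>>[CH:3]1[C@H:6]2C[C@H:8]([C@@H:9]([C@H:2]2C(NO)=O)c2ccc(/C=C/C(=O)c3ccccc3CN3CCN(CC3)C)cn2)[CH:5]=1`, the forecaster thought that the new bonds would form in a single step, probably somewhat unequally. The forecaster was given the structures, the bonds that change, the method and the questions, but no number.

In kind, the step is a Diels-Alder reaction.

As drawn, the C9-C2 double bond stands between the pyridine ring and the hydroxamic acid group: C9 bears the ring and C2 bears the carbonyl carbon of that group. In the cyclopentadiene, C8-C5 and C3-C6 are the double bonds, and C5-C3 is the single bond between them. In the product, C9-C8 and C2-C6 are new bonds, C5-C3 turns into a double bond, and C9-C2, C8-C5 and C3-C6 each drop to a single bond.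

The forecaster judged the carbonyl of the hydroxamic acid to be only a moderate acceptor because the nitrogen would donate into it. The forecaster reasoned that the pyridine ring would be activated by the enone on the ring position across from it. It expected the two substituents to pull the polarisation of the alkene in opposite directions. The forecaster argued that the carbonyl group would favour early attack at C9; it reasoned that the extended acceptor would favour attack at C2. It thought that charge building at C9 could spread through the pyridine into the enone. The forecaster judged the pyridine-enone system to be the stronger acceptor. It expected the lowest empty orbital of that system to reach C2. The forecaster concluded that C2-C6 would be the shorter forming bond and that C9-C8 would be the longer.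

The forecaster assumed that a simple acrylic acceptor would meet cyclopentadiene with a low barrier. It reasoned that the second substituent on the alkene would raise that barrier, because the transition state would give up conjugation across the styryl-like unit. It expected attractive dispersion between the large substrate and the diene to offset that penalty in part.

The calculation comes next. Both geometries and energies come from a neural network potential, OrbMol v2. The potential approximates ωB97M-V with def2-TZVPD. A small network taught on similar steps at the potential's target DFT level corrected geometries and energies alike. Energies are gas-phase electronic energy, counted from the separate molecules.

Take the forming bond C9-C8. The computed structure shows C9-C8 measuring 2.16 Å at the saddle. The guess of 2.29 Å for C9-C8 lay 0.13 Å too long.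

The other forming bond is C2-C6. Here the computation shows C2-C6 of length 2.25 Å at the saddle. The forecast of 2.17 Å for C2-C6 came out 0.08 Å too short. C2-C6 at the saddle point, 2.25 Å, is longer than C9-C8, 2.16 Å. The guess that C2-C6 would be the shorter forming bond did not hold. Next come C9-C8 at 1.57 Å at the product end of the path and C2-C6 at 1.57 Å at the product end.

Wiberg bond orders and charges stem from GFN2-xTB. For the forming bonds, the saddle point carries a C9-C8 bond order of 0.34 at the transition state and a C2-C6 bond order of 0.30. The alkene part has a C9-C2 bond order of 1.42. The diene part has a C8-C5 bond order of 1.45, a C5-C3 bond order of 1.40 and a C3-C6 bond order of 1.46.

The energies remain. For the step as a whole, the computed value is a -27.2 kcal/mol reaction energy between the separated, relaxed molecules of the two sides. For the climb itself, the calculation arrives at a barrier that comes to 12.0 kcal/mol. The blind forecast of 14.0 kcal/mol for the barrier proved 2.0 kcal/mol too high. The barrier comes from one initial conformer. The carbonyl group on the alkene lies under the diene (endo), and the other approach is not told here.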